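`C[C:6]#[N+:9][CH-:3]/[C:2](C(F)(F)F)=[N:1]/C`

A methyl group sits on C6 and a second one on N1, the two ends of the reacting chain in `C[C:6]#[N+:9][CH-:3]/[C:2](C(F)(F)F)=[N:1]/C>>C[c:6]1[n:9][cH:3][c:2](C(F)(F)F)[n:1]1C`. C2, next to N1, carries the trifluoromethyl group; C3 carries one hydrogen, and N9 carries no group of its own.

The step drawn here, read from left to right, is a ring closure of a C-imidoyl nitrile ylide to an imidazole.

What is the molecule on the left? It is one open chain with two formal charges on adjacent atoms: plus on N9, minus on C3. C6-N9 is drawn as a triple bond and C2-N1 as a double bond.

What is the molecule on the right? It is one neutral five-membered ring of three carbons and two nitrogens, with no formal charge on any atom.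

Which bond is new on the product side? C6-N1 forms, joining the two ends of the chain, so the ring closes. The new bond puts the two methyl groups on adjacent ring atoms.

Which bonds are gone? No bond breaks.

What becomes of the multiple bonds of the chain? C6-N9 is a double bond on the product side, where the chain had a triple bond. C2-N1 drops to a single bond. C3-C2, a single bond in the chain, rises to a double bond.

Everything here is at B3LYP-D3(BJ)/def2-SVP in the gas phase, the geometries and harmonic frequencies too; a reaction energy here is the product side's energy less the reactant side's, taken between the reactant and the product, each at its lowest located minimum; the class is one in which one molecule becomes another.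

This step's reaction energy is -64.2 kcal/mol in electronic energy and -61.2 kcal/mol with zero-point energy: a correction of +3.0 kcal/mol.

Zero-point energy is what vibrations hold even at absolute zero; the number of molecules stays the same, so no free motion is traded for vibration: the correction comes from vibrations that have grown stiffer or softer.

Over 14,077 computed steps of every class in which one molecule becomes another (up to 26 non-hydrogen atoms), around a median of 0.0 kcal/mol, four in five of the corrections lie from -0.9 kcal/mol to +1.8 kcal/mol; without a class to go by, the estimate is the electronic reaction energy itself, give or take 1.8 kcal/mol.

Counting this class alone, 43 steps give a median correction of +3.0 kcal/mol, four in five between +2.7 kcal/mol and +3.3 kcal/mol; the step told here stands inside that range.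

For a further step of the class: add 3.0 kcal/mol to its electronic reaction energy to obtain the one with zero-point energy; margin 0.3 kcal/mol, that range's farthest reach from its median; such a margin covers the correction alone and says nothing of how accurate either reaction energy is.

Here the rule by the count of molecules leaves -64.2 kcal/mol as it stands, and the calculation gives -61.2 kcal/mol: a gap of 3.0 kcal/mol, outside that rule's margin of 1.8 kcal/mol.

The class's rule on this step: -64.2 kcal/mol plus 3.0 kcal/mol gives -61.2 kcal/mol, which is the computed value to the tenth; on this step the class's rule is the closer of the two. For steps of this kind the more reliable ωB97M-V/def2-TZVP puts the electronic reaction energy about 7 kcal/mol lower than B3LYP-D3(BJ)/def2-SVP does, which would make it about -71 kcal/mol for this step.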